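Which bonds change in this boron compound, and how high is the barrier of the step?

Let us read the groups off the drawing: `CCC[B:3](CCC)[CH2:7][C:5](C)=[O:9]>>CCC[B:3](CCC)[O:9][C:5](C)=[CH2:7]`. As drawn, from left to right, this step is a 1,3-shift of boron from carbon to oxygen in an alpha-boryl ketone.

The reactant has one boron atom, B3, and it is drawn with three carbon substituents: two propyl groups and the methylene carbon C7. No atom in the molecule carries a formal charge. C7 bears two hydrogens and links B3 to the carbonyl carbon C5. C5 bears a methyl group and is double-bonded to the oxygen O9. O9 has no other bonding partner in the reactant. It stands two bonds away from C7 and three bonds away from B3. The four reacting atoms therefore form an open chain as drawn, running from B3 through C7 and C5 to O9. There is one molecule on each side of the arrow, and the two sides are isomers.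

Four bonds change. B3-O9 forms. B3-C7 breaks. C7-C5 rises to a double bond. C5-O9 drops to a single bond. The two propyl groups stay on boron, the methyl group stays on C5, and C7 keeps its two hydrogens, so no hydrogen moves in this step.

What is new in the product is the boron-oxygen bond and the carbon-carbon double bond. B3 now bears O9 beside its two propyl groups, O9 links B3 to C5, and C7 is a terminal methylene group on C5.

Electronic energies in the gas phase, barriers from the reactant at its lowest located minimum; both levels on geometries from B3LYP-D3(BJ)/def2-SVP. At B3LYP-D3(BJ)/def2-SVP this step's barrier is 10.1 kcal/mol, at ωB97M-V/def2-TZVP 8.2 kcal/mol: a move by -1.9 kcal/mol. In its class, 50 steps computed alike, the same change comes to -1.9 kcal/mol in the median and to between -2.9 kcal/mol and -0.8 kcal/mol in eight of ten: this step lies inside that span. A next step of this class computed alike: its barrier at B3LYP-D3(BJ)/def2-SVP plus the class's median, give or take 1.1 kcal/mol, is what to expect at ωB97M-V/def2-TZVP: it held in eight of ten or more of these steps. On this step itself 10.1 kcal/mol with the median added gives 8.2 kcal/mol, 0.0 kcal/mol from the 8.2 kcal/mol at ωB97M-V/def2-TZVP: within that allowance; with nothing added the two barriers lie 1.9 kcal/mol apart; this step is itself among the 50 steps counted.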